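On seeing `Cl[C:8]#[N+:1][N-:3]c1ccccc1.COC(OC)[C:2]#[CH:5]>>COC(OC)[c:2]1[n:3](-c2ccccc2)[n:1][c:8](Cl)[cH:5]1`, the forecaster reasoned that the chlorine on C8 would make that carbon the reactive end of the left-hand molecule. The step drawn here, read from left to right, is a 1,3-dipolar cycloaddition of a nitrile imine to an alkyne. Partner A is `Cl[C:8]#[N+:1][N-:3]c1ccccc1`, which bears N1, N3 and C8, and partner B is `[CH:5]#[C:2]C(OC)OC`, which bears C2 and C5.

Start with what the drawing gives anyone. In partner A, C8 carries the chlorine and is tied to N1 by a triple bond. N1 carries a plus charge, and N3 carries a minus charge and the phenyl group. Partner B ends in a carbon-carbon triple bond, with the one hydrogen on C5 and the dimethoxymethyl group on C2. Two bonds form, C8-C5 and N3-C2, and they close a five-membered ring. In that ring N1 sits between N3 and C8, and C5 sits between C8 and C2.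

The forecaster thought that the phenyl group on N3 would spread out the negative charge and stand in the way of an incoming carbon. The forecaster reasoned that C5 would be the open end of partner B, and that C2 would be shielded by the dimethoxymethyl group. From this the forecaster expected C5 to reach toward C8 at the shorter distance, while N3 would approach C2 at a clearly longer one. Both contacts should still be long at the saddle point. The forecaster concluded that the transition state would be early, and that it would lie close to the reactants. It assumed that the finished ring would take shape only after that point.

The height of the barrier came from a separate line of thought. The forecaster thought that partner A would be a reactive molecule, with the chlorine adding to its appetite for electrons. It reasoned that the dimethoxymethyl group would do little to hold partner B back. From those two points the forecaster judged what height the barrier should have.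

Now to the calculation, beginning with the geometry. The path runs in one stage. At the transition state the reacting atoms form a ring of five atoms. Take the carbon-carbon contact across that ring: the optimised structure has a C8-C5 distance of 2.33 Å at the transition state. The forecast of 2.20 Å for C8-C5 came out 0.13 Å too short, which counts as a hit. On the nitrogen side of the ring, the same structure has an N3-C2 distance of 2.59 Å. The forecast of 2.50 Å for N3-C2 came out 0.09 Å too short, which counts as a hit. For scale, the path ends with a C8-C5 distance of 1.42 Å at the product end of the path and an N3-C2 distance of 1.37 Å.

Distances are one measure, and bond orders are another. Bond orders are Wiberg bond orders in the IAO basis and charges are IAO charges, at B3LYP-D3(BJ)/def2-SVP. What do the old bonds look like at the saddle point? The calculation has an N1-N3 bond order of 1.45 at the transition state, a C8-N1 bond order of 2.00 and a C5-C2 bond order of 2.68. Then come the two new bonds: the bond order of C8-C5 at the transition state, 0.20, is larger than that of N3-C2, 0.13. How far have they come along their way? C8-C5 has made 15% of its change in bond order at the transition state, and N3-C2 has made 10% of its change in bond order. On average the two forming bonds stand at 12% of their change in bond order, and the calculation gives a synchronicity of 0.79 at the transition state. The blind forecast that the transition state would be early holds: the transition state is early.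

What about the electrons at that point? Across the two molecules the calculation finds a net charge of 0.02 e on partner A at the transition state and a net charge of -0.02 e on partner B at the transition state. The orbitals of the separate partners are worth a look as well. Partner A has the HOMO of partner A at -6.1 eV at B3LYP-D3(BJ)/def2-SVP and the LUMO of partner A at -2.4 eV at B3LYP-D3(BJ)/def2-SVP. Partner B has the HOMO of partner B at -7.5 eV at B3LYP-D3(BJ)/def2-SVP and the LUMO of partner B at 0.7 eV at B3LYP-D3(BJ)/def2-SVP. A chemist pairing these up wants the two gaps side by side: the gap from the HOMO of partner B to the LUMO of partner A at B3LYP-D3(BJ)/def2-SVP, 5.0 eV, is smaller than the gap from the HOMO of partner A to the LUMO of partner B at B3LYP-D3(BJ)/def2-SVP, 6.8 eV.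

Energies come next, and the ground rules for them need stating: what follows is enthalpy at PBE0-D3(BJ)/def2-TZVP on geometries from B3LYP-D3(BJ)/def2-SVP in the gas phase wherever nothing else is named, with each barrier counted from the complex of the two partners. What does it cost to bend each molecule into the shape it has at the saddle point? The electronic distortion energy of partner B at B3LYP-D3(BJ)/def2-SVP in the gas phase, 3.6 kcal/mol, is smaller than that of partner A, 6.8 kcal/mol. Against that cost stands an electronic interaction energy of -11.8 kcal/mol between the two distorted partners at the transition state at B3LYP-D3(BJ)/def2-SVP in the gas phase. The two ends of the path lie apart by a reaction energy of -110.2 kcal/mol in enthalpy between the minima at the two ends of the path at PBE0-D3(BJ)/def2-TZVP//B3LYP-D3(BJ)/def2-SVP in the gas phase.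

The climb itself is the last question for anyone planning this reaction. The barrier in enthalpy above the complex of the two partners in the gas phase, always with the saddle point and the minima on both sides as optimised at B3LYP-D3(BJ)/def2-SVP, comes to 4.6 kcal/mol at B3LYP-D3(BJ)/def2-SVP, 4.8 kcal/mol at B3LYP/6-31G(d), 5.7 kcal/mol at B3LYP-D3(BJ)/def2-TZVP, 6.2 kcal/mol at M06-2X/6-31G(d) and 5.0 kcal/mol at PBE0-D3(BJ)/def2-TZVP. The blind forecast of 13.0 kcal/mol for the barrier in enthalpy above the complex of the two partners at PBE0-D3(BJ)/def2-TZVP//B3LYP-D3(BJ)/def2-SVP in the gas phase came out 8.0 kcal/mol too high.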